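This case begins with what a forecaster could see: the structures, the bonds that change, the level, the medium and the question asked. No number of the calculation was in view, neither an energy nor a distance. The reaction as drawn is `CC[C:5]#[N+:6][N-:2]C.CC(C)(C)[C:9]#[CH:1]>>CC[c:5]1[n:6][n:2](C)[c:9](C(C)(C)C)[cH:1]1`. As drawn, from left to right, this step is a 1,3-dipolar cycloaddition of a nitrile imine to an alkyne. Partner A is `CC[C:5]#[N+:6][N-:2]C`, which bears N2, C5 and N6, and partner B is `[CH:1]#[C:9]C(C)(C)C`, which bears C1 and C9.

In partner A the chain runs from C5, which carries the ethyl group, through N6, which bears the positive formal charge, to N2, which bears the negative formal charge and the methyl group. In partner B the triple bond joins C1, the terminal carbon with its hydrogen, to C9, which carries the tert-butyl group. Two bonds form, C5-C1 and N2-C9, and they close a five-membered ring in which N2 and N6 are neighbours. The drawing sets the tert-butyl group on the ring carbon next to the methylated nitrogen.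

The forecaster judged partner A to be a reactive dipole. It expected the tert-butyl group on C9 to add to the barrier at the N2-C9 contact. The forecaster thought the ethyl group on C5 would have a minor effect. The forecaster concluded with one figure for the barrier. For the geometry, the forecaster reasoned that C5-C1 should be the shorter forming bond, with the electrophilic C5 meeting the unsubstituted C1. It reasoned that N2-C9 should stay the longer one, with N2 meeting the substituted alkyne carbon. The forecaster guessed a length for each. The forecaster argued that the step should be strongly exothermic. It concluded that the transition state should be early, with both forming bonds still long.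

Turning to the calculation, here the level is ωB97M-V/def2-TZVP//B3LYP-D3(BJ)/def2-SVP in the gas phase, energies are told in electronic energy and a barrier is measured from the separated molecules, save where something else is named. Between the two sides of the step the calculation sets a reaction energy of -110.3 kcal/mol at ωB97M-V/def2-TZVP//B3LYP-D3(BJ)/def2-SVP in the gas phase, in electronic energy, between the separate, relaxed molecules of the two sides. Level after level on the same structures (the saddle point and the minima on both sides, from B3LYP-D3(BJ)/def2-SVP), the barrier in electronic energy above the separated molecules in the gas phase reads 4.6 kcal/mol at B3LYP-D3(BJ)/def2-SVP, 10.6 kcal/mol at B3LYP/6-31G(d), 6.7 kcal/mol at PBE0-D3(BJ)/def2-TZVP, 8.8 kcal/mol at ωB97X-D/6-311+G(d,p) and 8.6 kcal/mol at ωB97M-V/def2-TZVP. The blind forecast of 13.0 kcal/mol for the barrier in electronic energy above the separated molecules at ωB97M-V/def2-TZVP//B3LYP-D3(BJ)/def2-SVP in the gas phase came out 4.4 kcal/mol too high.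

The frontier orbitals of the separate partners come next. Partner A has the HOMO of partner A at -5.7 eV at B3LYP-D3(BJ)/def2-SVP and the LUMO of partner A at -0.2 eV at B3LYP-D3(BJ)/def2-SVP. Partner B has the HOMO of partner B at -7.3 eV at B3LYP-D3(BJ)/def2-SVP and the LUMO of partner B at 1.3 eV at B3LYP-D3(BJ)/def2-SVP. The gap from the HOMO of partner A to the LUMO of partner B at B3LYP-D3(BJ)/def2-SVP, 7.0 eV, and the gap from the HOMO of partner B to the LUMO of partner A at B3LYP-D3(BJ)/def2-SVP, 7.0 eV, are about the same.

The geometry of the saddle point is the next question. The optimised structure has C5-C1 at 2.23 Å at the transition state, and the forecast of 2.20 Å for C5-C1 came out 0.03 Å too short, which counts as a hit. The other forming bond appears with N2-C9 at 2.69 Å, and the forecast of 2.50 Å for N2-C9 came out 0.19 Å too short. The closed ring has C5-C1 at 1.42 Å at the product end of the path and N2-C9 at 1.37 Å.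

For the electronic picture of the same structures, the charges are IAO charges and the bond orders are of Wiberg's kind, in the IAO basis, at B3LYP-D3(BJ)/def2-SVP. The bond order of C5-C1 at the transition state, 0.25, is larger than that of N2-C9, 0.15. Within the partners the calculation has an N6-N2 bond order of 1.44 at the transition state, a C5-N6 bond order of 2.07 and a C1-C9 bond order of 2.64. On the carbon terminus of partner A stand -0.04 e on C5 at the reactant end of the path and 0.03 e on C5 at the transition state. The nitrogen terminus carries -0.29 e on N2 at the reactant end of the path and -0.26 e on N2 at the transition state. The terminal carbon of partner B carries -0.26 e on C1 at the reactant end of the path and -0.26 e on C1 at the transition state, and its neighbour carries -0.02 e on C9 at the reactant end of the path and -0.02 e on C9 at the transition state.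

What remains is the course of the path. Along the path the bonds change in one stage. As for the sequence, along the path C5-C1 changes before N2-C9. The saddle point also carries a synchronicity of 0.79 at the transition state. C5-C1 stands at 19% of its change in bond order at the transition state, and N2-C9 stands at 12% of its change in bond order. On average the two forming bonds stand at 15% of their change in bond order. The blind forecast that the transition state would be early holds: the saddle point is early.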